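Seeing `c1(=O)n(ccc(c1)N)[C@H:1]1[C@H:4]([O:5][C:6](C)=[O:8])C(C)(C)Oc2c1cc(cc2)C#N>>C[C:6]([OH:8])=[O:5].n1(c(=O)cc(cc1)N)[C:1]1=[CH:4]C(C)(C)Oc2ccc(cc21)C#N`, the forecaster thought of one cyclic step in which O8 would pull H1 off C1 while O5-C4 would break. Read left to right, the step is a loss of acetic acid from an acetate. In the reactant, O5 joins C4 to the acetyl carbon C6, and O8 is the carbonyl oxygen of that group. C1, the ring carbon next to C4, bears H1, the pyridone nitrogen and the cyano-substituted benzene ring. Two bonds break, O5-C4 and C1-H1, and O8-H1 forms. In the products, C6-O8 turns into a single bond, C6-O5 becomes double and C4-C1 becomes a double bond.

The forecaster reasoned that no charged species would be available in the gas phase. It reasoned that the transition state would carry its polarity internally, with a partly cationic C4 and a developing carboxylate. The forecaster argued that H1 should be more acidic than usual because it was benzylic and sat beside the pyridone nitrogen and a cyano-bearing ring. The conjugation of the new double bond with the arene should also lower the barrier. The forecaster argued that C4 had no direct cation stabilisation. The neighbouring quaternary carbon with its ring oxygen should disfavour positive charge there and raise the barrier. The ring should also restrict the approach. Loosening of the transition state should give a small entropic help. The forecaster pictured cleavage of O5-C4 as further advanced than the hydrogen transfer, with that bond strongly stretched. The forecaster expected the acidic H1 to be well into its transfer, with C1-H1 clearly stretched but not yet handed over to O8.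

The neural network potential OrbMol v2 produced energies and coordinates. The potential imitates ωB97M-V with def2-TZVPD. Every electronic energy holds a correction from a small network taught on similar steps at the potential's target DFT level. Counting starts at the reactant-side minimum, with gas-phase free energy (298 K and 1 atm, Grimme's treatment of low modes). The calculation shows a 36.3 kcal/mol barrier. The blind forecast of 41.0 kcal/mol for the barrier ended up 4.7 kcal/mol too high. The overall step carries a reaction energy of -8.5 kcal/mol, from the first minimum to the last, the products lying together as one complex. One initial conformer stands behind the barrier.

Now the bonds, one at a time. Bond orders are of Wiberg's kind, computed with GFN2-xTB. The saddle point shows O8-H1 at 1.06 Å at the transition state and an O8-H1 bond order of 0.64. In the acid, the same pair of atoms has O8-H1 measuring 0.99 Å in the path's last minimum. Around C6, the transition state has a C6-O8 bond order of 1.36 at the saddle and a C6-O5 bond order of 1.42. Between the two ring carbons, the optimised structure has a C4-C1 bond order of 1.16.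

The carbon-oxygen bond being cleaved shows an O5-C4 bond order of 0.64. The optimised structures have O5-C4 measuring 1.44 Å at the path's start and an O5-C4 distance of 1.65 Å at the saddle point. The forecast of 2.12 Å for O5-C4 lay 0.47 Å too long. The carbon-hydrogen bond being cleaved shows a C1-H1 bond order of 0.18. The reactant structure has a C1-H1 separation of 1.09 Å at the path's start, and the saddle point has C1-H1 at 1.66 Å at the saddle. The guess of 1.30 Å for C1-H1 came out 0.36 Å too short. The drawing leaves out a hydrogen bond from the former H1 to a carbonyl oxygen, present at the end. Thermal terms come from the potential without the correction.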